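`C[C@H:1]1[CH:8]=[CH:6][CH2:3][N:2]=[N:9]1>>C/[CH:1]=[CH:8]\[CH:6]=[CH2:3].[N:2]#[N:9]`

`N#CC[C@@H:1]1[CH:8]=[CH:6][CH2:3][N:2]=[N:9]1>>N#CC/[CH:1]=[CH:8]\[CH:6]=[CH2:3].[N:2]#[N:9]`

One class holds both reactions shown: taken from left to right as drawn, either one is a retro-Diels-Alder loss of dinitrogen from a 3,6-dihydropyridazine to a diene.

Same in the methyl member and the cyanomethyl member: the left-hand side is one six-membered ring, running C1, C8, C6, C3, N2, N9 and back to C1, with double bonds at C8-C6 and N2-N9. The right-hand side is two molecules in each case, an open-chain diene running C1, C8, C6, C3, and dinitrogen made of N2 and N9. Gone on the right-hand side are C1-N9 and C3-N2, both broken, and the ring with them. C1-C8 and C6-C3 each rise to a double bond, N2-N9 rises to a triple bond, and C8-C6 drops to a single bond. The one changed group is the substituent on C1: methyl in the methyl member, cyanomethyl in the cyanomethyl member, where a methylene carbon links the cyano group to C1. On the left-hand side it sits on C1, an atom whose bonds change; on the right-hand side it sits on C1 too, at one end of the diene.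

A difference of 1.0 kcal/mol or less is too close to call; above that, the lower reaction energy is the more negative or less positive one; both reaction energies are defined alike: the difference between the separate, relaxed molecules of the two sides, with the left-hand side subtracted; the same structures, those optimised in the gas phase, are used in both media; neither the kind of energy nor the level changes: each number is an electronic reaction energy at B3LYP-D3(BJ)/def2-SVP.

For the reaction energy in the gas phase the calculation returns -33.0 kcal/mol for the methyl member and -31.2 kcal/mol for the cyanomethyl member; the difference comes to 1.8 kcal/mol, and the lower value belongs to the methyl member.

In a conductor-like polarizable continuum model of toluene, -31.2 kcal/mol is computed as the reaction energy of the methyl member, -30.0 kcal/mol as that of the cyanomethyl member: a difference of 1.2 kcal/mol, and the methyl member lies lower.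

Subtracting the methyl member's reaction energy from the cyanomethyl member's gives the energy of a formal exchange: the cyanomethyl member's reaction forwards, the methyl member's backwards.

The step from the gas phase to the conductor-like model of toluene changes the reaction energy of the methyl member by +1.8 kcal/mol and that of the cyanomethyl member by +1.2 kcal/mol; the difference reads +1.8 kcal/mol in the gas phase and +1.2 kcal/mol in the conductor-like model of toluene and so changes by 0.6 kcal/mol.

For this class the count runs over 315 pairs, which draw on 253 reactions: this change of medium shifts a reaction energy by 1.7 kcal/mol and the difference within a pair by 0.2 kcal/mol, median sizes; in eight pairs out of ten the difference changes by at most 0.4 kcal/mol; a lower member can be named in the gas phase in 240 pairs: in the conductor-like model of toluene the same member is lower in 233, the other in none, and the call is too close in 7; the pairs counted for the class include this pair.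

Given a further pair from this class, the difference in the gas phase serves as the estimate in the conductor-like model of toluene, to within 0.4 kcal/mol eight times out of ten; the ranking is kept in 233 of 240 ranked pairs; one reaction energy alone shifts by 1.7 kcal/mol in the median, at least double the 0.2 kcal/mol of a difference; what is measured is the change of medium, not the error of the continuum model.

This pair: a change of 0.6 kcal/mol in the difference, outside the 0.4 kcal/mol that covers eight pairs in ten; the ranking is the same both times: the methyl member lies lower in the gas phase and in the conductor-like model of toluene.

How often such an estimate holds was counted on some computed cases of the class; for further cases it may hold less often.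

With the geometries unchanged, a better level, ωB97M-V/def2-TZVP, gives gas-phase reaction energies of -37.3 kcal/mol for the methyl member and -36.2 kcal/mol for the cyanomethyl member.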